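Read the groups on the reacting atoms straight off the drawing: `C[C:2](=[O:8])[SiH2:9]c1ccc(C#N)cc1>>C[C:2][O:8][SiH2:9]c1ccc(C#N)cc1`. As drawn, from left to right, this step is a 1,2-shift of silicon from carbon to oxygen in an acylsilane.

What sits on C2 in the reactant? It has three neighbours: the methyl carbon, O8 through a double bond, and Si9. So C2 is a carbonyl carbon, with a methyl group on one side and silicon on the other. And O8? It is the carbonyl oxygen, and C2 is its one neighbour. Now look at Si9. It carries two hydrogens, C2 and an aryl ring, which makes four neighbours. That ring is a benzene ring of six carbons, and it bears a cyano group para to the silicon, a carbon joined to nitrogen by a triple bond. The drawing shows no formal charge on either side of the arrow.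

Which bonds change? You can find three, all among C2, O8 and Si9. Si9-O8 forms. Si9-C2 breaks. C2-O8 drops to a single bond. What about the groups around them? The methyl group, the two hydrogens on Si9, the benzene ring and the cyano group are drawn the same on both sides of the arrow.

So what is new in the product? O8 now bears two single bonds, to C2 and to Si9. Si9 still has four neighbours, with O8 in the place of C2. C2 bears two bonds as drawn, to the methyl carbon and to O8, and it carries no hydrogen. Count the lines at C2 for yourself: four in the reactant, two in the product.

Gas phase, electronic energies, barriers from the reactant at its lowest located minimum; the geometries come from B3LYP-D3(BJ)/def2-SVP. This step's barrier is 27.1 kcal/mol at M06-2X/def2-TZVP and 26.9 kcal/mol at ωB97M-V/def2-TZVP: it moves by -0.2 kcal/mol. For that change the class's median is -0.2 kcal/mol over 41 steps computed alike; eight of ten lie between -0.5 kcal/mol and 0.0 kcal/mol; this step lies inside that span. The class's median move, -0.2 kcal/mol, is small: what counts on a next step of this class computed alike is the allowance: the barrier at M06-2X/def2-TZVP with the median added came within 0.3 kcal/mol of the barrier at ωB97M-V/def2-TZVP in eight of ten or more of these steps. On this step itself 27.1 kcal/mol with the median added gives 26.9 kcal/mol, 0.0 kcal/mol from the 26.9 kcal/mol at ωB97M-V/def2-TZVP: within that allowance; without the median added the miss is 0.2 kcal/mol; this step is one of the 41 steps counted.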